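Let us put the step on the board, `COC(=O)c1ccc([C:7]2=[CH:2][CH2:9]C[CH2:6]2)cc1>>COC(=O)c1ccc([C:7]2=[CH:6]C[CH:9]=[CH:2]2)cc1.[H][H]`, and list what has to happen: H9-H6 forms, H9-C9 breaks and C6-H6 breaks. Both departing hydrogens sit on the five-membered ring, H9 on C9 and H6 on C6. The carbons that carry them are joined through the one unlabelled methylene carbon, which stays a methylene group in the product. C9 and C6 each start with two hydrogens and end with one. C2 carries one hydrogen throughout, and C7 carries none; C7 is also where the benzene ring with the ester group stands. The double bond of the reactant lies at C2-C7. Reading across to the product, C2-C7 drops to a single bond, while C9-C2 and C7-C6 each rise to a double bond. The step drawn here, read from left to right, is a loss of dihydrogen from a five-membered ring (a 1,4-elimination across the ring).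

Two questions go on the board. How high does the saddle point stand above the reactant, and what energy separates the two sides? A third comes with them: how far do these numbers differ from one level to another?

The saddle point and the minima on both sides were optimised at B3LYP-D3(BJ)/def2-SVP in the gas phase, and every other level here is a single point on those geometries. For the energies, barriers are counted from the reactant at its lowest located minimum; unless something else is named they are given in electronic energy, in the gas phase, at B3LYP-D3(BJ)/def2-SVP. We begin with the level of the geometries, where the calculation gives a 61.1 kcal/mol barrier in electronic energy above the reactant at its lowest located minimum at B3LYP-D3(BJ)/def2-SVP in the gas phase. For the two ends of the step we write down a reaction energy in electronic energy between the separate, relaxed molecules of the two sides at B3LYP-D3(BJ)/def2-SVP in the gas phase that comes to 33.4 kcal/mol.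

What do we find if we stay with the same basis set and change the functional? This single point yields a 61.6 kcal/mol barrier in electronic energy above the reactant at its lowest located minimum at PBE0-D3(BJ)/def2-SVP//B3LYP-D3(BJ)/def2-SVP in the gas phase. Beside it goes a reaction energy in electronic energy between the separate, relaxed molecules of the two sides at PBE0-D3(BJ)/def2-SVP//B3LYP-D3(BJ)/def2-SVP in the gas phase that comes to 37.6 kcal/mol. In electronic energy in the gas phase, the change from B3LYP-D3(BJ)/def2-SVP to PBE0-D3(BJ)/def2-SVP//B3LYP-D3(BJ)/def2-SVP moves the barrier, counted from the reactant at its lowest located minimum, by 0.5 kcal/mol, which counts as about the same.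

And what if functional and basis set both differ from those of the geometries? Take ωB97X-D/6-311+G(d,p) next. Here we have a 66.6 kcal/mol barrier in electronic energy above the reactant at its lowest located minimum at ωB97X-D/6-311+G(d,p)//B3LYP-D3(BJ)/def2-SVP in the gas phase. The board then gets a reaction energy in electronic energy between the separate, relaxed molecules of the two sides at ωB97X-D/6-311+G(d,p)//B3LYP-D3(BJ)/def2-SVP in the gas phase that comes to 35.2 kcal/mol. In electronic energy in the gas phase, the change from B3LYP-D3(BJ)/def2-SVP to ωB97X-D/6-311+G(d,p)//B3LYP-D3(BJ)/def2-SVP raises the barrier, counted from the reactant at its lowest located minimum, by 5.4 kcal/mol.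

One question remains: what do we get if we hold on to that functional and change only the basis set, to ωB97X-D/def2-TZVP? This last single point brings a 66.4 kcal/mol barrier in electronic energy above the reactant at its lowest located minimum at ωB97X-D/def2-TZVP//B3LYP-D3(BJ)/def2-SVP in the gas phase. Next to it we note a reaction energy in electronic energy between the separate, relaxed molecules of the two sides at ωB97X-D/def2-TZVP//B3LYP-D3(BJ)/def2-SVP in the gas phase that comes to 34.5 kcal/mol. In electronic energy in the gas phase, the change from B3LYP-D3(BJ)/def2-SVP to ωB97X-D/def2-TZVP//B3LYP-D3(BJ)/def2-SVP raises the barrier, counted from the reactant at its lowest located minimum, by 5.2 kcal/mol.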